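`[CoH:5]<-1(<-[C-]#[O+])(<-[C-:1]#[O+:6])(<-[C-]#[O+])<-[CH:4](CSC2C(C=C(C(C=2)=O)NC[C@H](O)C[OH:7])=O)=[CH2:2]1`

A: The organic partner is an allyl sulfide on a quinone ring, and the ring also carries an amino group whose chain ends in a diol. Its alkene, C4-C2, sits side-on on Co5. `[CoH:5]<-1(<-[C-]#[O+])(<-[C-:1]#[O+:6])(<-[C-]#[O+])<-[CH:4](CSC2C(C=C(C(C=2)=O)NC[C@H](O)C[OH:7])=O)=[CH2:2]1>>[Co:5]([C@@H:4](CSC1=CC(=O)C(NC[C@H](O)C[OH:7])=CC1=O)[CH3:2])(<-[C-]#[O+])(<-[C-:1]#[O+:6])<-[C-]#[O+]`

B: An arrow marks a ligand atom that lends electrons to the metal, and neighbouring carbons with arrows are held side-on as one unit. What else sits on the metal?

A: At the start Co5 holds three carbon monoxide ligands. Co5 also holds H5.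

B: What does the step do?

A: What happens here is a hydride shift from cobalt to the end carbon of a bound alkene. C2-H5 forms, and Co5-H5 and Co5-C2 pass into an agostic contact. In the end drawing, C2 is a methyl carbon and C4 is an alkyl carbon on Co5.

B: How were the points computed?

A: Both energies and geometries come from the neural network potential OrbMol v2; OrbMol v2 approximates ωB97M-V/def2-TZVPD, and a small network taught at that level on like steps corrected geometries and energies alike. The complex was computed as a singlet at all three points.

B: The forecaster saw the drawing, the kind of step, the method and a note on the starting form, and no number. It reasoned that the carbonyls drew electron density off the metal, leaving a weak cobalt-hydrogen bond and a mobile hydride. The forecaster judged the alkene only moderately held, with back-donation shared among strong acceptors, and it judged the bond changes cheap in themselves. It expected the main cost to lie in turning the alkene until C2 came near H5, at the price of some back-bonding, with a little crowding added at C4. It reasoned that the electron-poor alkyl, short of a donor pair, made the step mildly uphill, and that a side-on contact from the new methyl repaid part of this. The forecaster pictured a saddle point well along in the hydride transfer, with the hydrogen still near cobalt.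

A: What came out of the calculation?

B: The scale is gas-phase electronic energy, from the first minimum. The step passes over a saddle point 8.2 kcal/mol above the start. The barrier rests on one initial conformer. On the barrier the forecaster named 10.0 kcal/mol, which is 1.8 kcal/mol too high. The second minimum sits 1.6 kcal/mol below the first, and the reverse step faces a barrier of 9.8 kcal/mol for the way back. The guess for the end minus the start, 4.0 kcal/mol, came out 5.6 kcal/mol too high. The electronic energies include no zero-point energy, while a hydrogen moves in this step.

A: And the moving hydrogen?

B: C2-H5 is 1.68 Å in the transition state and 1.16 Å at the end. The guess of 1.70 Å for C2-H5 at the transition state lay 0.02 Å too long. Co5-H5 passes from 1.47 Å at the start to 1.49 Å at the saddle point and to 1.75 Å at the end. For Co5-H5 at the transition state the guess came to 1.53 Å, 0.04 Å too long. At the saddle point the angle Co5-H5-C2 comes to 83°.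

A: What about the other bonds around the metal?

B: Co5-C2 moves from 2.06 Å at the start to 2.10 Å at the saddle point and to 2.21 Å at the end. C4-C2 is 1.39 Å at the start, 1.40 Å in the transition structure and 1.50 Å at the end. Co5-C4 is 2.08 Å in the transition state and 1.97 Å at the end. Co5-C1 is 1.82 Å at the start, 1.78 Å in the transition state and 1.75 Å at the end.

A: How do the ligands sit along the way?

B: The alkene starts turned across the bond from Co5 to H5 and has not fully lined up at the saddle point. At the start C1 stands opposite H5 on Co5, and at the end it stands beside H5. At the end H5 and C2 are held by Co5 in an agostic contact that is not drawn.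

A: What of H7 on the diol and O6 of the carbonyl at C1?

B: At the start H7···O6 is 2.2 Å, at the transition state 2.2 Å, at the end 2.1 Å.

A: What lies outside these three points?

B: Forms with the ligands rearranged were not computed, and no other reactive group of the molecule was tested. The calculation did not choose which carbon ends on cobalt; the drawing set it.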